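What does this tetrazole do, bond by bond, and what barrier belongs to it?

Begin with the groups that the drawing puts on the ring: `CC(C)Oc1ccc(-[c:8]2[n:2][n:6][n:3](C)[n:1]2)cc1>>CC(C)Oc1ccc([C:8]#[N+:1][N-:3]C)cc1.[N:2]#[N:6]`.

The step drawn here, read from left to right, is a loss of dinitrogen from a 2,5-disubstituted tetrazole to a nitrile imine.

The reactant has one five-membered ring of one carbon and four nitrogens. Going round it, the atoms are C8, N2, N6, N3 and N1, and N1 closes back onto C8. Two of these ring atoms carry a substituent. C8 carries a benzene ring, and that benzene ring has an isopropoxy group at its para position, joined through the oxygen. N3 carries a methyl group. N2, N6 and N1 carry nothing beyond their ring neighbours. The two neighbours of C8 are therefore bare nitrogens, and N3 also has bare nitrogens on either side, N6 and N1.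

The drawing asks for two bonds to break. C8-N2 breaks, and N3-N6 breaks. These two breaks divide the five ring atoms into two sets: N2 and N6 in one, C8, N1 and N3 in the other. The neighbouring pair N2 and N6 stays joined, and N6-N2 is drawn as a triple bond in the second product, `N#N`, a molecule with no substituent at all. The other three atoms stay joined as an open chain in `C[N-:3][N+:1]#[C:8]c1ccc(OC(C)C)cc1`, where the five-membered ring is gone. New in that chain is the triple bond C8-N1, with a formal positive charge on N1 and a formal negative charge on N3. C8 keeps the benzene ring with its isopropoxy group, and N3 keeps the methyl group.

Counted from the minimum at the reactant end of the path; in this class one molecule passes through the saddle point; all at B3LYP-D3(BJ)/def2-SVP, geometries and harmonic frequencies too, as an ideal gas at 298.15 K and 1 atm.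

A Gibbs free energy of activation adds to the electronic barrier the changes in zero-point energy, thermal enthalpy and, times minus the temperature, entropy.

The barrier goes from 43.9 kcal/mol in electronic energy to 39.2 kcal/mol in free energy: by -4.7 kcal/mol.

By itself the entropy term is -1.6 kcal/mol: on one molecule's way to the saddle point, translation and nearly all rotation stay as they were.

Over 56 counted reactions of the class: a median of -4.3 kcal/mol, -4.9 kcal/mol to -3.9 kcal/mol for four in five; here it lies inside that range.

What to try on a further reaction of the class: take off 4.3 kcal/mol, allow a margin of 0.6 kcal/mol; at least four cases in five stayed inside that.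

What the median correction gives here, 39.6 kcal/mol, misses the computed 39.2 kcal/mol by 0.4 kcal/mol: inside the margin.

How often such an estimate holds was counted on some computed cases of the class; for further cases it may hold less often.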